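Here is today's step, so keep it in front of you: `C/[N+:6]([CH2-:5])=[CH:2]/C#N.CO[C:8](C)=[CH2:7]>>CO[C@@:8]1(C)[C@H:2](C#N)[N:6](C)[CH2:5][CH2:7]1`. On seeing these structures, the forecaster thought that the negative charge of the left-hand molecule would be shared between C5 and C2. As drawn, from left to right, this step is a 1,3-dipolar cycloaddition of an azomethine ylide to an alkene. Partner A is `[CH2-:5]/[N+:6](C)=[CH:2]\C#N`, which bears C2, C5 and N6, and partner B is `[CH2:7]=[C:8](C)OC`, which bears C7 and C8.

Before we go on, read the drawing with me. In partner A, N6 carries a methyl group and is joined to C5, the bare methylene end, and to C2, which bears the cyano group. In partner B, C8 bears a methoxy group and a methyl group, and C7 is the terminal methylene. Two bonds form, C2-C8 and C5-C7. The product is a five-membered ring that contains the nitrogen.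

What did the forecaster make of partner A? The forecaster reasoned that the cyano group would pull electron density to C2 and leave C5 beside the positive nitrogen as the electrophilic end. And partner B? The forecaster expected the opposite polarisation. C7 should be the nucleophilic carbon, and C8 should be able to carry positive charge with help from the methoxy group.

So which ends should meet? The forecaster expected C7 to reach toward C5 first while C8 would still stand well away from C2. The forecaster inferred that C5-C7 should be clearly the more advanced bond at the transition state and that C2-C8 should stay the longer contact. How would that look overall? The forecaster concluded that one bond ahead and the other hardly begun would put the transition state early overall.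

And the height of the climb? The forecaster assumed a reactive dipole and argued that its match with the electron-rich alkene would keep the electronic barrier down. It reasoned that the entropic penalty would be paid already in the preformed complex and that this should keep the free-energy barrier in check.

Now the calculation, and start with the path. The path has a single stage, and its saddle point has a single imaginary frequency of 345i cm-1. What moves in that mode? C5-C7 makes up 73% of the stretching of the two forming bonds in the imaginary mode, and C2-C8 makes up 27% of the stretching of the two forming bonds in the imaginary mode.

Where do the two carbon pairs stand at that point? The calculation has C5-C7 at 2.18 Å at the transition state. The forecast of 2.15 Å for C5-C7 was 0.03 Å too short, which counts as a hit. Then look at the cyano-bearing carbon: the optimised structure has C2-C8 at 2.74 Å. The forecast of 2.60 Å for C2-C8 was 0.14 Å too short, which counts as a hit. For scale, compare C2-C8 at 1.58 Å at the product end of the path and C5-C7 at 1.55 Å.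

Lengths are one yardstick, and you have a second one. Charges are IAO charges and bond orders are Wiberg bond orders in the IAO basis, at B3LYP-D3(BJ)/def2-SVP. The forming bonds show C5-C7 with a bond order of 0.38 at the transition state and C2-C8 with a bond order of 0.18. The partners' own bonds show C8-C7 with a bond order of 1.50 and C5-N6 with a bond order of 1.36. Expressed as progress, C5-C7 has made 38% of its change in bond order, and C2-C8 has made 20% of its change in bond order. On average the two forming bonds stand at 29% of their change in bond order, alongside a synchronicity of 0.69 at the transition state. So where on the path does the saddle point lie? The blind forecast that the transition state would be early holds: this is an early transition state.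

Time for the energies. The setting, unless another is named: free energy (harmonic, 1 atm), ωB97M-V/def2-TZVP//B3LYP-D3(BJ)/def2-SVP, the gas phase, with a barrier measured from the complex of the two partners. Which orbital pair stands closest? Partner B brings the HOMO of partner B at -6.0 eV at B3LYP-D3(BJ)/def2-SVP, and partner A brings the LUMO of partner A at -1.4 eV at B3LYP-D3(BJ)/def2-SVP. The gap from the HOMO of partner B to the LUMO of partner A at B3LYP-D3(BJ)/def2-SVP, 4.6 eV, is smaller than the gap from the HOMO of partner A to the LUMO of partner B at B3LYP-D3(BJ)/def2-SVP, 6.1 eV.

What do the partners pay to reach the saddle point? The electronic distortion energy of partner B at B3LYP-D3(BJ)/def2-SVP in the gas phase, 12.1 kcal/mol, is larger than that of partner A, 9.4 kcal/mol. Against that stands an electronic interaction energy of -18.9 kcal/mol between the two distorted partners at the transition state at B3LYP-D3(BJ)/def2-SVP in the gas phase. The 9.4 kcal/mol of electronic energy to distort partner A, the 12.1 kcal/mol of electronic energy to distort partner B and the electronic interaction energy of -18.9 kcal/mol between them add up to the barrier of 2.6 kcal/mol in electronic energy above the separated molecules at B3LYP-D3(BJ)/def2-SVP in the gas phase.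

What lies between the two ends of the path? The calculation places there a -43.2 kcal/mol reaction energy in free energy (harmonic, 1 atm) between the minima at the two ends of the path at ωB97M-V/def2-TZVP//B3LYP-D3(BJ)/def2-SVP in the gas phase. And the climb itself, counted from the complex? You arrive at a barrier of 14.2 kcal/mol in free energy (harmonic, 1 atm) above the complex of the two partners at ωB97M-V/def2-TZVP//B3LYP-D3(BJ)/def2-SVP in the gas phase. The blind forecast of 14.0 kcal/mol for the barrier in free energy (harmonic, 1 atm) above the complex of the two partners at ωB97M-V/def2-TZVP//B3LYP-D3(BJ)/def2-SVP in the gas phase was 0.2 kcal/mol too low, which counts as a hit.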